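Which bonds have to be made and broken in `C[C:3](=O)[C:7](C)(C)N[C:1](N)=[O:4]>>C[C:3](=O)[O:4][C:1]1(N)N[C:7]1(C)C`, and how high is the barrier of this step? A carbon-carbon bond forms, a carbon-oxygen bond forms, a carbon-carbon bond breaks and a carbon-oxygen double bond becomes a single bond: this step and the other members of its class, steps that start from one molecule, taken from two public data sets and computed anew, share this pattern of bonds. In the steps of one class the same bonds change and the same ones share an atom; the members have at most 10 non-hydrogen atoms.

The bonds to make are C7-C1 and C3-O4, the bond to break is C7-C3, and C1-O4 drops to a single bond. The starting molecule is a urea whose one substituted nitrogen carries a carbon with a ketone next to it. C1 is the urea carbon: it bears O4 as its doubly bonded oxygen, an amino group and the nitrogen that leads on to C7. C7 is a quaternary carbon, bonded to two methyl groups, that nitrogen and C3. C3 is the ketone carbon, and beside C7 it bears a methyl group and its own carbonyl oxygen. O4 and C3 stand four bonds apart in this molecule, along the path through C1, the nitrogen and C7. The unit that changes partner is the acetyl group: C3, with its methyl group and its carbonyl oxygen, leaves C7 for O4. At the saddle point the reacting atoms C1, O4, C3 and C7 make up a ring of four atoms. New in the product are an ester group and a ring of three atoms, built from C1, C7 and the nitrogen between them. C1 now bears O4, the amino group and both ring neighbours, and C7 bears its two methyl groups and both ring neighbours.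

Both barriers are electronic energies in the gas phase, counted from the minimum at the reactant end of the path, on geometries from B3LYP-D3(BJ)/def2-SVP. The barrier of this step: 80.8 kcal/mol at B3LYP/def2-SVP; 81.0 kcal/mol at B3LYP-D3(BJ)/def2-SVP; the move, +0.2 kcal/mol. That move has a median of -0.1 kcal/mol in its class (119 steps computed alike) and runs from -1.0 kcal/mol to +0.4 kcal/mol in eight of ten: this step lies inside that span. In the median the class hardly moves, by -0.1 kcal/mol: what matters is the allowance; what carries over to a next step computed alike is the barrier at B3LYP/def2-SVP plus the class's median, with an allowance of 0.9 kcal/mol, as an estimate of the barrier at B3LYP-D3(BJ)/def2-SVP: of the steps counted, eight of ten or more bear that out. If nothing is added, this step's barrier at B3LYP/def2-SVP is 0.2 kcal/mol off the one at B3LYP-D3(BJ)/def2-SVP; adding the median gives 80.7 kcal/mol and leaves 0.3 kcal/mol: within the allowance; on this step the median added makes the miss larger, not smaller. The 119 steps counted include this step.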